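The question: which bonds change in the step `C[C:6]1(C)[CH2:7][O:2][C@H:4]1O>>C[C:6](C)=[CH:4]O.[O:2]=[CH2:7]`, what does each reacting atom carry, and what is the barrier of this step? What changes in this step is this: a carbon-carbon bond breaks, a carbon-oxygen bond breaks, a carbon-carbon single bond becomes a double bond and a carbon-oxygen single bond becomes a double bond; the class of this step holds steps that start from one molecule, taken from two public data sets and computed anew, that share one pattern of such changes with it. Of a structure only the changing bonds, and which of them have an atom in common, decide on membership; 9 non-hydrogen atoms is the largest member's size.

C6 carries two methyl groups and is bonded to C4 and to the methylene carbon C7. C4 carries a hydroxyl group, one hydrogen and the ring oxygen O2. Two oxygens on C4 mark a hemiacetal carbon, and C4 is the one stereocentre as drawn. The methylene carbon C7 is bonded to O2. These links close a ring of four atoms, three carbons and one oxygen, an oxetane.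

The step takes this one molecule into two. C6-C7 breaks and C4-O2 breaks; these two bonds lie opposite each other in the ring and share no atom. At the saddle point the reacting atoms C6, C7, O2 and C4 form a ring of four atoms. C6-C4 rises to a double bond, and this fragment is an enol: C6 now bears the two methyl groups, C4 the hydroxyl group and one hydrogen, and the stereocentre is gone. C7-O2 rises to a double bond, and this fragment is formaldehyde, with C7 bearing two hydrogens.

One level throughout, B3LYP-D3(BJ)/def2-SVP, geometries and harmonic frequencies included; 298.15 K, an ideal gas at 1 atm; in this class one molecule passes through the saddle point; each barrier is taken from the minimum at the reactant end of the path. To reach a free energy of activation the electronic barrier is corrected for zero-point energy, for thermal enthalpy and, through minus the temperature times its change, for entropy. In electronic energy the barrier is 55.9 kcal/mol, in free energy 53.0 kcal/mol: this step's correction comes to -2.9 kcal/mol. -0.2 kcal/mol is the entropy term by itself: translation and nearly all rotation of the single molecule carry through to the saddle point unchanged. In the 90 steps counted for this class the median correction is -3.5 kcal/mol, four in five from -4.6 kcal/mol to -2.7 kcal/mol; this step's correction lies inside that range. A margin of 1.1 kcal/mol around the electronic barrier less 3.5 kcal/mol took in at least four in five of these steps: keep it for a further step. Checked on this step itself: 52.4 kcal/mol from the rule, 53.0 kcal/mol from the calculation, a distance of 0.6 kcal/mol, inside the margin.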